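In `N#Cc1cccc([C:8]2=[CH:2][CH:4]=[CH:9][CH2:5][S:6](=O)(=O)[CH2:1]2)c1>>N#Cc1cccc([C:8](/[CH:2]=[CH:4]\[CH:9]=[CH2:5])=[CH2:1])c1.O=[S:6]=O` the reacting atoms are S6, which carries two oxygens as a sulfonyl group, and the methylene carbons C1 and C5 on either side of it.

As drawn, from left to right, this step is a cheletropic loss of sulfur dioxide from a 2,7-dihydrothiepine 1,1-dioxide to a hexa-1,3,5-triene whose middle double bond is cis along the chain.

What stands next to C1 and C5? C1 is bonded to C8, a ring carbon that carries the aryl group, a phenyl ring with a cyano group meta to that attachment. C5 is bonded to C9, a ring carbon with one hydrogen. Each of C1 and C5 bears two hydrogens. The ring of the reactant has seven atoms, running S6, C1, C8, C2, C4, C9, C5 and closing on S6.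

Which bonds change? Two bonds break, C5-S6 and C1-S6, the two bonds that tie S6 to carbon. C2-C8 and C9-C4, drawn double in the ring, each drops to a single bond. C4-C2, C5-C9 and C8-C1, drawn single, each rises to a double bond.

What is new in the products? The ring is gone, and S6 stands in sulfur dioxide with its two oxygens. C1 and C5 are now the two methylene ends of the triene chain, and C8, the inner neighbour of C1, bears the aryl group on that chain.

Electronic energies in the gas phase, barriers from the reactant at its lowest located minimum; both levels on geometries from B3LYP-D3(BJ)/def2-SVP. This step's barrier is 21.3 kcal/mol at B3LYP-D3(BJ)/def2-SVP and 26.3 kcal/mol at B3LYP-D3(BJ)/def2-TZVP: it moves by +5.0 kcal/mol. That move has a median of +4.9 kcal/mol in its class (109 steps computed alike) and runs from +4.3 kcal/mol to +5.3 kcal/mol in eight of ten: this step lies inside that span. For a next step computed alike expect the barrier at B3LYP-D3(BJ)/def2-TZVP within 0.6 kcal/mol of its barrier at B3LYP-D3(BJ)/def2-SVP plus the class's median: the sum lay that near in eight of ten or more of the steps counted. With nothing added this step's barriers at B3LYP-D3(BJ)/def2-SVP and at B3LYP-D3(BJ)/def2-TZVP lie 5.0 kcal/mol apart; once the median is added the distance is 0.1 kcal/mol (the sum: 26.2 kcal/mol): within the allowance. The 109 steps counted include this step. B3LYP-D3(BJ)/def2-TZVP puts this step's barrier too low: on the same geometries ωB97M-V/def2-TZVP gives 38.2 kcal/mol.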